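Take the reaction as drawn, and take nothing else on trust yet: `C=[CH:7][O:3][CH2:2][NH2:5]>>[O:3]=[CH2:2].C=[CH:7][NH2:5]`. The methylene carbon C2 carries both the amino nitrogen N5 and the oxygen O3. O3 in turn links on to C7, the inner carbon of a vinyl group. What has to change? N5-C7 forms, C7-O3 breaks, C2-N5 breaks, and C2-O3 rises to a double bond. The amino group ends up on C7, in `C=CN`, and C2 leaves with O3 as `C=O`. At the saddle point the reacting atoms form a ring of four atoms.

What has to be known before a barrier for this step means anything? First, where the structures come from. The saddle point and the minima on both sides were optimised at B3LYP-D3(BJ)/def2-SVP in gas phase, and every other level here is a single point on those geometries. Two questions stay open: how high is this saddle point, and how far does its number differ from level to level? One convention comes first: unless something else is named, an energy here is an electronic energy at B3LYP-D3(BJ)/def2-SVP in the gas phase, and a barrier is counted from the minimum at the reactant end of the path.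

Begin with the differences. For the level that keeps the basis set, in electronic energy in the gas phase, the change from B3LYP-D3(BJ)/def2-SVP to B3LYP/def2-SVP//B3LYP-D3(BJ)/def2-SVP moves the barrier, counted from the minimum at the reactant end of the path, by 0.7 kcal/mol, which counts as about the same. Then take the level with another functional and another basis set: in electronic energy in the gas phase, the change from B3LYP-D3(BJ)/def2-SVP to M06-2X/def2-TZVP//B3LYP-D3(BJ)/def2-SVP moves the barrier, counted from the minimum at the reactant end of the path, by 0.5 kcal/mol, which counts as about the same.

That leaves the height itself, which a shift alone cannot supply. With the saddle point and the minima on both sides kept as optimised at B3LYP-D3(BJ)/def2-SVP, the barrier in electronic energy above the minimum at the reactant end of the path in the gas phase comes to 60.4 kcal/mol at B3LYP-D3(BJ)/def2-SVP, 61.2 kcal/mol at B3LYP/def2-SVP and 60.9 kcal/mol at M06-2X/def2-TZVP.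

The two ends of the path still need checking: how far apart do those minima lie? The calculation starts with a 5.4 kcal/mol reaction energy in electronic energy between the minima at the two ends of the path at B3LYP-D3(BJ)/def2-SVP in the gas phase. Next stands a 5.4 kcal/mol reaction energy in electronic energy between the minima at the two ends of the path at B3LYP/def2-SVP//B3LYP-D3(BJ)/def2-SVP in the gas phase. The remaining level brings an 8.5 kcal/mol reaction energy in electronic energy between the minima at the two ends of the path at M06-2X/def2-TZVP//B3LYP-D3(BJ)/def2-SVP in the gas phase.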